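Which carbon of the alkene ends up bonded to sulfur: the one carrying the aryl ring, or the methylene end? Two partners to look at. `c1ccc([C:9]#[N+:7][S-:2])cc1` is a three-atom chain, C9, N7 and S2, with a phenyl ring on C9, a formal plus on N7 and a formal minus on S2. `Brc1ccc([CH:5]=[CH2:6])cc1` carries a bromophenyl ring on C5, and C6 is the methylene end. Each end of the chain, C9 and S2, has to bond to one alkene carbon, and that can be done in two ways.

Path one, substituted carbon at carbon: `c1ccc([C:9]#[N+:7][S-:2])cc1.Brc1ccc([CH:5]=[CH2:6])cc1>>Brc1ccc([C@@H:5]2[C:9](c3ccccc3)=[N:7][S:2][CH2:6]2)cc1`. Here C9-C5 forms and S2-C6 forms, giving `Brc1ccc([C@H:5]2[CH2:6][S:2][N:7]=[C:9]2c2ccccc2)cc1`, whose ring runs S2, N7, C9, C5, C6 and back to S2. Path two, substituted carbon at sulfur: `c1ccc([C:9]#[N+:7][S-:2])cc1.Brc1ccc([CH:5]=[CH2:6])cc1>>Brc1ccc([C@H:5]2[S:2][N:7]=[C:9](c3ccccc3)[CH2:6]2)cc1`. Here C9-C6 forms and S2-C5 forms, giving `Brc1ccc([C@@H:5]2[CH2:6][C:9](c3ccccc3)=[N:7][S:2]2)cc1`, whose ring runs S2, N7, C9, C6, C5 and back to S2. Each product is a five-membered ring with one sulfur and one nitrogen side by side. In both paths C5-C6 drops to a single bond, and C9-N7 is drawn triple in the partner and double in the ring. The bromophenyl ring ends up on the carbon beside C9 in path one and on the carbon beside S2 in path two.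

Open questions for later: how long are the forming bonds at each transition state, how far have they come, how evenly do the two share the change, and what barrier does each path have?

Start with path one. Its optimised structure shows C9-C5 at 2.25 Å and S2-C6 at 2.54 Å at the transition state of the substituted carbon at carbon path. Path two gets the same look, and here the calculation has C9-C6 at 2.23 Å and S2-C5 at 2.87 Å at the transition state of the substituted carbon at sulfur path.

Now the heights. Unless the sentence names something else, read every energy as electronic energy at ωB97M-V/def2-TZVP on geometries from B3LYP-D3(BJ)/def2-SVP in the gas phase and every barrier as measured from the separated molecules. Setting the two paths side by side, going from the substituted carbon at carbon path to the substituted carbon at sulfur path raises the barrier in electronic energy above the separated molecules at ωB97M-V/def2-TZVP//B3LYP-D3(BJ)/def2-SVP in the gas phase by 2.6 kcal/mol, from 5.3 kcal/mol to 7.9 kcal/mol. The substituted carbon at carbon path is favoured over the substituted carbon at sulfur path, of the paths computed.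

Next, what tells the two transition states apart, one question at a time. Progress needs a definition: the bond orders are of Wiberg's kind, in the IAO basis, at B3LYP-D3(BJ)/def2-SVP. How far have the forming bonds come? The mean share of their change in bond order that the two forming bonds have made at the transition state of the substituted carbon at sulfur path, 25%, is smaller than that at the transition state of the substituted carbon at carbon path, 33%. How evenly do they move? The synchronicity at the transition state of the substituted carbon at carbon path, 0.89, is larger than that at the transition state of the substituted carbon at sulfur path, 0.83. Where do the saddle points sit along the way? The transition state is early in both paths.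

And the two products? The reaction energy in electronic energy between the separate, relaxed molecules of the two sides at ωB97M-V/def2-TZVP//B3LYP-D3(BJ)/def2-SVP in the gas phase on the substituted carbon at carbon path, -50.9 kcal/mol, and that on the substituted carbon at sulfur path, -50.7 kcal/mol, are about the same. For the barriers from the geometry calculation itself, the barrier in electronic energy above the separated molecules at B3LYP-D3(BJ)/def2-SVP in the gas phase on the substituted carbon at carbon path, 2.1 kcal/mol, and that on the substituted carbon at sulfur path, 2.7 kcal/mol, are about the same.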